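The forecaster could see the structures and the bonds that change, and it could see no number from any calculation. The step as drawn is `FC(F)[CH2:5][OH:8].C/[N:7]=[CH:3]/C1CCC1>>FC(F)[CH:5]=[O:8].C[NH:7][CH2:3]C1CCC1`. As drawn, from left to right, this step is an uncatalysed transfer of two hydrogens from an alcohol to an imine. Partner A is `[OH:8][CH2:5]C(F)F`, which bears C5, H5, H8 and O8, and partner B is `C/[N:7]=[CH:3]/C1CCC1`, which bears C3 and N7.

What can be read off the drawing? C5 carries H5, the hydroxyl group made of O8 and H8, and a difluoromethyl group. C3 is double-bonded to N7 and carries a cyclobutyl group, while N7 carries a methyl group. Two bonds break, H5-C5 and O8-H8, and two form, H5-C3 and H8-N7. C5-O8 rises to a double bond, and C3-N7 drops to a single bond. None of this gives a height or a distance. What has to be known is how high the barrier stands, where H5 sits at the transition state, and what kind of transition state this is.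

The forecaster reasoned that the barrier would have to pay for two hydrogens moving in a rigid ring with no metal or acid to polarise the partners. It reasoned that the difluoromethyl group on C5 would make H5 a poorer hydride donor and should raise the barrier relative to a plain alcohol. The forecaster judged that the cyclobutyl group would do little to activate C3 toward hydride attack. The methyl group on N7 was thought to leave the nitrogen a reasonable proton acceptor. The forecaster concluded that these effects should give a definite figure for the barrier. The forecaster expected the step to be nearly balanced and tilted slightly toward the reactant side. The forecaster pictured H5 almost midway between C5 and C3. The bond to C3 should be slightly the shorter of the two because H5 would be somewhat past the midpoint. The transition state should then be central because the two ends were expected to be nearly balanced.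

How high, then, is the climb? Unless something else is named, barriers are counted from the complex of the two partners and given in free energy (harmonic, 1 M), in the gas phase, at ωB97M-V/def2-TZVP//B3LYP-D3(BJ)/def2-SVP. Does the surrounding medium move the number? At B3LYP-D3(BJ)/def2-SVP, in electronic energy, the SMD (solvation model based on density) continuum model of acetonitrile in place of the gas phase moves the barrier, counted from the separated molecules, by 0.6 kcal/mol: the two values count as about the same. The other continuum tested is a test of the same kind. At B3LYP-D3(BJ)/def2-SVP, in electronic energy, the SMD (solvation model based on density) continuum model of toluene in place of the gas phase moves the barrier, counted from the separated molecules, by 0.4 kcal/mol: the two values count as about the same. And how much hangs on the choice of method? Level after level on the same structures (the saddle point and the minima on both sides, from B3LYP-D3(BJ)/def2-SVP), the barrier in free energy (harmonic, 1 M) above the complex of the two partners in the gas phase reads 31.4 kcal/mol at B3LYP-D3(BJ)/def2-SVP, 32.6 kcal/mol at B3LYP-D3(BJ)/def2-TZVP, 37.4 kcal/mol at M06-2X/6-311+G(d,p), 34.8 kcal/mol at ωB97X-D/6-311+G(d,p) and 37.0 kcal/mol at ωB97M-V/def2-TZVP. The blind forecast of 37.0 kcal/mol for the barrier in free energy (harmonic, 1 M) above the complex of the two partners at ωB97M-V/def2-TZVP//B3LYP-D3(BJ)/def2-SVP in the gas phase turned out exactly right, which counts as a hit.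

How far apart do the two ends of the path lie? The calculation arrives at a reaction energy that comes to 12.3 kcal/mol between the minima at the two ends of the path, in free energy (harmonic, 1 M) at ωB97M-V/def2-TZVP//B3LYP-D3(BJ)/def2-SVP in the gas phase. At this level and between these minima, the step lies further uphill than the near balance that the forecaster expected.

Next comes the geometry, and the hydrogen in the middle needs checking from each side. Where does H5 stand relative to C5? The computed path has H5-C5 measuring 1.11 Å at the reactant end of the path, then H5-C5 measuring 1.27 Å at the transition state. The forecast of 1.38 Å for H5-C5 turned out 0.11 Å too long.

And relative to C3? The bond to be reached is H5-C3 measuring 1.12 Å at the product end of the path, and the saddle structure holds H5-C3 measuring 1.54 Å at the transition state. The forecast of 1.36 Å for H5-C3 turned out 0.18 Å too short.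

The other hydrogen deserves the same scrutiny. H8 begins on oxygen with O8-H8 measuring 0.99 Å at the reactant end of the path and then stands at O8-H8 measuring 1.54 Å at the transition state. On the nitrogen side the optimised structure has H8-N7 measuring 1.08 Å, against H8-N7 measuring 1.02 Å at the product end of the path.

Lengths alone leave open how much bonding remains, and a further measure is needed for that. By bond order is meant the Wiberg bond order in the IAO basis, by charge the IAO charge, at B3LYP-D3(BJ)/def2-SVP. The bond order of H5-C3 at the transition state, 0.31, is smaller than that of H8-N7, 0.70, and the bond order of O8-H8 at the transition state, 0.18, is smaller than that of H5-C5, 0.59. The carbon-oxygen and carbon-nitrogen links appear as C5-O8 with a bond order of 1.34 at the transition state and C3-N7 with a bond order of 1.41.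

How far has each moving bond come? H5-C5 has made 37% of its change in bond order, and H5-C3 has made 34% of its change in bond order. For the other hydrogen, O8-H8 has made 77% of its change in bond order, and H8-N7 has made 74% of its change in bond order.

Is there any intermediate on the way? The path has a single stage. Within that stage, what can be said of the sequence? Along the path H8-N7 changes before H5-C5, and along the path H5-C5 lags behind O8-H8.

Has charge passed between the partners? Partner B has given up 0.12 e of charge at the transition state, and partner A has taken up 0.12 e of charge at the transition state. And the frontier orbitals of the separate partners? The gap from the HOMO of partner B to the LUMO of partner A at B3LYP-D3(BJ)/def2-SVP, 8.1 eV, is larger than the gap from the HOMO of partner A to the LUMO of partner B at B3LYP-D3(BJ)/def2-SVP, 7.8 eV.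

One question remains: what kind of transition state is this? On average the four forming and breaking bonds stand at 56% of their change in bond order at the transition state, with a synchronicity of 0.76 at the transition state. The blind forecast that the transition state would be central holds: this is a central transition state.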